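How far apart do the two reacting carbons stand at the transition state of this ring closure, and how high is the barrier there? The step as drawn is `c1cc([c:4]c(c1Br)N(C[CH:1]=[CH2:5])C([C@@H](C)Sc1nc2c(n1-c1ccc(cc1)OC)cccc2)=O)Br>>[CH:1]1CN(c2c(ccc([c:4]2[CH2:5]1)Br)Br)C([C@@H](C)Sc1nc2c(n1-c1ccc(cc1)OC)cccc2)=O`. As drawn, the step is a six-membered ring closure by an aryl radical on an allyl group. In the reactant, C4 is the aryl carbon that carries the radical; it stands between the ring carbon bearing the amide nitrogen and a ring carbon bearing bromine. The same nitrogen bears the allyl group, whose alkene carbons are C1 and the terminal C5. One bond forms, C5-C4, and none breaks as drawn. C5-C1 falls to a single bond, and the radical centre of the product is C1. The two bromine atoms, the amide carbonyl and the sulfur-bearing side chain stand on both sides as drawn. How close are C5 and C4 at the transition state, and how does C5-C1 there compare with the alkene of the reactant? The alkene unit of the computed structure shows C5-C1 at 1.32 Å at the reactant end of the path. For the forming bond the calculation returns a C5-C4 length of 2.36 Å in the transition state, beside C5-C1 measuring 1.34 Å at the saddle. The new ring shows C5-C4 at 1.51 Å at the end of the path, with C5-C1 at 1.49 Å at the product end. That leaves the energies: how high is the climb, and where does the step finish? In what comes next, gas-phase electronic energy is meant, counted from the minimum on the reactant side. A neural network potential named OrbMol v2 produced both geometries and energies. The ring closure has a 5.7 kcal/mol barrier in the calculation. The computed balance of the step is a -37.7 kcal/mol reaction energy from start to end of the path. One initial conformer lies behind the barrier. The potential stands in for ωB97M-V/def2-TZVPD.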